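In `CC[C:4]#[N+:6][O-:2]` the carbon C4 bears an ethyl group and is joined through N6 to the terminal oxygen O2, which carries the formal negative charge. In `O=C1C=CC(=O)[CH:8]=[C:3]1Br` the ring carbon C3 bears bromine and its neighbour C8 bears hydrogen, and each of the two sits next to a carbonyl group of the six-membered ring. The product `CC[C:4]1=[N:6][O:2][C@:3]2(Br)C(=O)C=CC(=O)[C@H:8]12` requires that C4-C8 forms and that O2-C3 forms. C8-C3 drops to a single bond, and C4-N6 drops from a triple to a double bond. At the transition state the reacting atoms form a ring of five atoms.

From the structures the forecaster expected the barrier to be brought down by the two carbonyl groups beside the alkene. It reasoned that they should let the filled frontier orbital of the first molecule mix well with the empty one of the second. The forecaster thought that bromine on C3 would push the barrier up somewhat and that the ethyl group would count for little. For the reaction energy, the forecaster reasoned that trading pi bonding for two sigma bonds should release much energy. It thought that the lost conjugation of the ring and the new quaternary centre would take some of that back.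

An energy needs its convention: energies are given in electronic energy at ωB97M-V/def2-TZVP//B3LYP-D3(BJ)/def2-SVP in the gas phase, unless something else is named, and a barrier is counted from the separated molecules. The calculation places the saddle point at a barrier of 7.8 kcal/mol in electronic energy above the separated molecules at ωB97M-V/def2-TZVP//B3LYP-D3(BJ)/def2-SVP in the gas phase. On this height, the blind forecast of 12.0 kcal/mol for the barrier in electronic energy above the separated molecules at ωB97M-V/def2-TZVP//B3LYP-D3(BJ)/def2-SVP in the gas phase was 4.2 kcal/mol too high. The product side comes out with a -43.9 kcal/mol reaction energy in electronic energy between the separate, relaxed molecules of the two sides at ωB97M-V/def2-TZVP//B3LYP-D3(BJ)/def2-SVP in the gas phase. The blind forecast of -35.0 kcal/mol for the reaction energy in electronic energy between the separate, relaxed molecules of the two sides at ωB97M-V/def2-TZVP//B3LYP-D3(BJ)/def2-SVP in the gas phase was 8.9 kcal/mol too high.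

The same saddle point can be quoted in other kinds of energy. With the vibrational ground level included, the optimised structures yield a barrier of 8.5 kcal/mol in electronic energy with zero-point energy above the separated molecules at ωB97M-V/def2-TZVP//B3LYP-D3(BJ)/def2-SVP in the gas phase. The thermal terms lead to a barrier of 8.0 kcal/mol in enthalpy above the separated molecules at ωB97M-V/def2-TZVP//B3LYP-D3(BJ)/def2-SVP in the gas phase. Next comes a barrier of 21.6 kcal/mol in free energy (harmonic, 1 atm) above the separated molecules at ωB97M-V/def2-TZVP//B3LYP-D3(BJ)/def2-SVP in the gas phase. With the soft vibrations treated differently, the result is a barrier of 22.3 kcal/mol in free energy (low modes after Grimme, 1 atm) above the separated molecules at ωB97M-V/def2-TZVP//B3LYP-D3(BJ)/def2-SVP in the gas phase. The standard state of a free energy for dissolved species is a fixed molar concentration of each species, in place of a fixed pressure of an ideal gas. In that standard state the value is a barrier of 20.4 kcal/mol in free energy (low modes after Grimme, 1 M) above the separated molecules at ωB97M-V/def2-TZVP//B3LYP-D3(BJ)/def2-SVP in the gas phase.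

The level of theory is the next thing to vary, on unchanged geometries: the barrier in electronic energy above the separated molecules in the gas phase, always with the saddle point and the minima on both sides as optimised at B3LYP-D3(BJ)/def2-SVP, comes to 2.7 kcal/mol at B3LYP-D3(BJ)/def2-SVP, 10.9 kcal/mol at B3LYP/6-31G(d), 6.5 kcal/mol at B3LYP-D3(BJ)/def2-TZVP, 5.5 kcal/mol at PBE0-D3(BJ)/def2-TZVP and 7.8 kcal/mol at ωB97M-V/def2-TZVP. Against the level of the geometry itself, in electronic energy in the gas phase, the change from B3LYP-D3(BJ)/def2-SVP to B3LYP/6-31G(d)//B3LYP-D3(BJ)/def2-SVP raises the barrier, counted from the separated molecules, by 8.2 kcal/mol. With the triple-zeta basis, in electronic energy in the gas phase, the change from B3LYP-D3(BJ)/def2-SVP to B3LYP-D3(BJ)/def2-TZVP//B3LYP-D3(BJ)/def2-SVP raises the barrier, counted from the separated molecules, by 3.8 kcal/mol. For the other hybrid functional, in electronic energy in the gas phase, the change from B3LYP-D3(BJ)/def2-SVP to PBE0-D3(BJ)/def2-TZVP//B3LYP-D3(BJ)/def2-SVP raises the barrier, counted from the separated molecules, by 2.8 kcal/mol.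

The medium remains. For the polar solvent, going from the gas phase to a conductor-like polarizable continuum model of acetonitrile at B3LYP-D3(BJ)/def2-SVP, in electronic energy, raises the barrier, counted from the separated molecules, by 1.8 kcal/mol, and going from the gas phase to the SMD (solvation model based on density) continuum model of acetonitrile at B3LYP-D3(BJ)/def2-SVP, in electronic energy, raises the barrier, counted from the separated molecules, by 2.1 kcal/mol. For the aromatic solvent, going from the gas phase to a conductor-like polarizable continuum model of toluene at B3LYP-D3(BJ)/def2-SVP, in electronic energy, moves the barrier, counted from the separated molecules, by 1.0 kcal/mol, which counts as about the same, and going from the gas phase to the SMD (solvation model based on density) continuum model of toluene at B3LYP-D3(BJ)/def2-SVP, in electronic energy, raises the barrier, counted from the separated molecules, by 2.3 kcal/mol.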